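`CC(=O)/[CH:9]=[CH:4]/[CH:6]=[CH2:1].COC(=O)[CH:5]=[O:8]`

Which bonds have to be made and broken among C9, C5, C1 and O8? You can read that off the step as drawn: `CC(=O)/[CH:9]=[CH:4]/[CH:6]=[CH2:1].COC(=O)[CH:5]=[O:8]>>COC(=O)[C@@H:5]1[C@H:9](C(C)=O)[CH:4]=[CH:6][CH2:1][O:8]1`. The step drawn here, read from left to right, is a hetero-Diels-Alder reaction of a diene with a heterodienophile.

Start on the left. What is the diene? It is the open chain `[CH2:1]=[CH:6]/[CH:4]=[CH:9]/C(C)=O`, in which C9 and C4 share one double bond, C6 and C1 share the other, and a single bond joins C4 to C6. C1 is a methylene end, while C9 carries an acetyl group, drawn trans to C6 across the double bond. And the heterodienophile? It is `COC(=O)[CH:5]=[O:8]`, in which C5 is double-bonded to O8 and carries one hydrogen and a methoxycarbonyl group.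

On the right you have `COC(=O)[C@H:5]1[O:8][CH2:1][CH:6]=[CH:4][C@H:9]1C(C)=O`, a six-membered ring of five carbons and one oxygen. What is new there? C9-C5 forms, and C1-O8 forms. What is gone? You will find no atom leaving its partner, and what is lost is double-bond status: C9-C4 drops to a single bond, C6-C1 drops to a single bond, and C5-O8 drops to a single bond, while C4-C6 rises to a double bond. C5 and C9 are now ring neighbours, each bearing one hydrogen and its group, and both are stereocentres.

Electronic energies in the gas phase are used throughout; a reaction energy is the difference between the separate, relaxed molecules of the two sides; only the level of the energy changes: the geometries are those of B3LYP-D3(BJ)/def2-SVP. This step's reaction energy reads -27.6 kcal/mol at B3LYP-D3(BJ)/def2-SVP and -19.8 kcal/mol at B3LYP-D3(BJ)/def2-TZVP, a shift of +7.8 kcal/mol. Within the class, over 648 counted steps, the shift has its median at +6.6 kcal/mol; +4.2 kcal/mol to +7.8 kcal/mol holds eight of ten; among those counted, this step lies at the upper end of that span. Given a further step of the class, the class's rule gives its reaction energy at B3LYP-D3(BJ)/def2-TZVP as the one at B3LYP-D3(BJ)/def2-SVP plus 6.6 kcal/mol, usually to within 2.4 kcal/mol, that span's farthest reach from its median; that margin is on the change of level alone. Applied to this step, the rule turns -27.6 kcal/mol into -21.0 kcal/mol (plus 6.6 kcal/mol); the value computed at B3LYP-D3(BJ)/def2-TZVP is -19.8 kcal/mol, 1.2 kcal/mol away, inside the margin.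

How often such an estimate holds was counted on some computed cases of the class; for further cases it may hold less often.

For steps of this kind the more reliable ωB97M-V/def2-TZVP puts the reaction energy about 8 kcal/mol lower than B3LYP-D3(BJ)/def2-TZVP does, which would make it about -28 kcal/mol for this step.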